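On seeing the two structures side by side, the forecaster thought of a thermal sigmatropic shift of a diene chain. Let us draw it out. The reactant is `CC(C)(C)O[C@H:1]([CH2:6][CH:5]=[CH2:7])[CH:4]=[CH2:3]` and the product is `CC(C)(C)O/[CH:1]=[CH:4]\[CH2:3][CH2:7][CH:5]=[CH2:6]`. C1 carries the tert-butoxy oxygen and is joined to the methylene carbon C6. The two chain ends are the terminal alkene carbons C3 and C7. Going across the arrow, C6-C1 breaks and C7-C3 forms. C1-C4 rises to a double bond, and so does C5-C6. C4-C3 drops to a single bond, and C7-C5 likewise. The six labelled carbons are the whole of the reacting framework, and the oxygen hangs on one of them.

Now the forecaster's line of thought. It reasoned that the oxygen lone pair on C1 should stabilise a developing electron deficiency at that carbon. The forecaster concluded that the breaking bond should be stretched further than in a bare diene, and that the forming bond should be correspondingly tighter. The forecaster argued that the enol ether product should be stabilised by its oxygen, so that the barrier should sit under that of an unsubstituted chain. The forecaster assumed that freezing the chain into a ring would set the baseline for that barrier. As to the look of the saddle point, the forecaster pictured a cyclic arrangement with its bonds about midway between made and broken, and it guessed central.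

We turn to the calculation, geometry before anything else. The reacting atoms form a ring of six atoms at the transition state, in the chair shape, and the path has a single stage. We start with the bond that joins the two chain ends: the optimised saddle point has C7-C3 at 2.18 Å at the transition state. On this distance, the forecast of 1.95 Å for C7-C3 is 0.23 Å shorter than the calculated value. For reference, the same bond ends as C7-C3 at 1.55 Å at the product end of the path. The other side of the ring starts from C6-C1 at 1.55 Å at the reactant end of the path, and the saddle point shows C6-C1 at 2.13 Å at the transition state. The forecast of 2.15 Å for C6-C1 is 0.02 Å longer than the calculated value and counts as a hit.

Next we ask how far the bonding has moved, and for that we need a convention: charges are IAO charges and bond orders are Wiberg bond orders in the IAO basis, at B3LYP-D3(BJ)/def2-SVP. Across the ring we find a bond order of 0.41 for C7-C3 at the transition state and a bond order of 0.44 for C6-C1. Around the two allyl arms the calculation has a bond order of 1.35 for C1-C4 and a bond order of 1.49 for C4-C3 on the oxygen-bearing arm. The other arm shows a bond order of 1.42 for C5-C6 and a bond order of 1.49 for C7-C5. Expressed as progress, the two forming and breaking bonds have made 48% of their change in bond order on average. Regarding the position of the saddle point along the path, the blind forecast that the transition state would be central holds: the transition state is central.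

What remains on the board is the height of the climb. One remark on conventions: what follows is free energy (low modes after Grimme, 1 M) at PBE0-D3(BJ)/def2-SVP on geometries from B3LYP-D3(BJ)/def2-SVP in the gas phase wherever nothing else is named, with each barrier counted from the reactant at its lowest located minimum. The product side comes with a reaction energy in free energy (low modes after Grimme, 1 M) between the separate, relaxed molecules of the two sides at PBE0-D3(BJ)/def2-SVP//B3LYP-D3(BJ)/def2-SVP in the gas phase that comes to -5.3 kcal/mol. For the climb itself the computed value is a barrier of 33.4 kcal/mol in free energy (low modes after Grimme, 1 M) above the reactant at its lowest located minimum at PBE0-D3(BJ)/def2-SVP//B3LYP-D3(BJ)/def2-SVP in the gas phase. And for the energy, the blind forecast of 32.0 kcal/mol for the barrier in free energy (low modes after Grimme, 1 M) above the reactant at its lowest located minimum at PBE0-D3(BJ)/def2-SVP//B3LYP-D3(BJ)/def2-SVP in the gas phase lies 1.4 kcal/mol under the calculated value and counts as a hit.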